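`FC(F)(F)[C:5]1=[CH:4][C@H:7](c2ccoc2)[O:1]1`

O1-C7, O1-C5, C5-C4 and C4-C7 are the bonds to read in `FC(F)(F)[C:5]1=[CH:4][C@H:7](c2ccoc2)[O:1]1>>FC(F)(F)[C:5](/[CH:4]=[CH:7]/c1ccoc1)=[O:1]`: which of them are broken, and which are made?

The step drawn here, read from left to right, is a four-electron ring opening of a 2H-oxete.

What is the molecule on the left? It is a four-membered ring of one oxygen and three carbons, with one carbon-carbon double bond. O1 is bonded to C5 and C7, C5 is double-bonded to C4, and C4 is singly bonded to C7.

What is attached to those atoms? C5 bears the trifluoromethyl group and C4 one hydrogen. C7 bears one hydrogen and a furan ring, joined through a ring carbon that is not adjacent to the furan oxygen, and C7 is drawn as a stereocentre.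

What is the molecule on the right? It is an open-chain enone, a trifluoromethyl ketone with C5 as its carbonyl carbon and O1 as its carbonyl oxygen. The furan ring stands on C7, drawn trans to C5 across C4-C7, and C7 is no longer a stereocentre.

Which bonds change? O1-C7 breaks and is gone on the product side. O1-C5 rises to a double bond, C4-C7 rises to a double bond, and C5-C4 drops to a single bond. No pair of atoms is newly joined.

A reaction energy is the difference between the reactant and the product, each at its lowest located minimum; all energies are electronic energies in the gas phase; one set of geometries, optimised at B3LYP-D3(BJ)/def2-SVP, serves both levels.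

For this step the calculation gives a reaction energy of -34.6 kcal/mol at B3LYP-D3(BJ)/def2-SVP and of -28.6 kcal/mol at ωB97M-V/def2-TZVP: the reaction energy shifts by +6.0 kcal/mol.

Within the class, over 319 counted steps, the median shift is +4.3 kcal/mol, with eight of ten between +2.6 kcal/mol and +5.8 kcal/mol; this step, one of those counted, lies over that span.

On a further step of the class, the estimate of the reaction energy at ωB97M-V/def2-TZVP is the value at B3LYP-D3(BJ)/def2-SVP plus 4.3 kcal/mol; the margin is 1.7 kcal/mol, as far as that span reaches from the median; such a margin covers the move from one level to the other and says nothing of the error left at the second.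

This step by the rule: -34.6 kcal/mol plus 4.3 kcal/mol comes to -30.3 kcal/mol, against -28.6 kcal/mol at ωB97M-V/def2-TZVP, 1.7 kcal/mol away, inside the margin; a step beyond the span's end nearer the median can still lie inside the margin, which is the span's longer side.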